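`N#Cc1cccc([N:4]=[N+:9]=[N-:7])c1.CO/[CH:6]=[CH:8]/C#N`

The ring in which the bonds change has five atoms: N4, N9 and N7 of the azide, C6 and C8 of the alkene. The reaction as drawn is `N#Cc1cccc([N:4]=[N+:9]=[N-:7])c1.CO/[CH:6]=[CH:8]/C#N>>CO[C@H:6]1[N:4](c2cccc(C#N)c2)[N:9]=[N:7][C@@H:8]1C#N`.

As drawn, from left to right, this step is a 1,3-dipolar cycloaddition of an azide to an alkene.

Now the partners, atom by atom. N4 is the azide nitrogen attached to the benzene ring, and that ring carries a cyano group in the meta position. N9 is the central nitrogen of the azide and N7 its terminal one. On the alkene, C6 carries the methoxy group and C8 carries the cyano group. Two bonds form, N4-C6 and N7-C8. C6-C8 drops to a single bond. N4-N9 drops to a single bond as well. N9 and N7 are drawn with a double bond on both sides of the arrow. The product carries a ring of five atoms, with the benzene ring on N4.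

Between these two ends stands a saddle point. How high is it? And is "the barrier" of that saddle point one number, or several? An answer needs a kind of energy, a zero, a level and a medium. Unless something else is named, an energy here is an electronic energy at ωB97M-V/def2-TZVP on geometries from B3LYP-D3(BJ)/def2-SVP in the gas phase and a barrier is counted from the separated molecules. The saddle point then has a barrier of 21.9 kcal/mol in electronic energy above the separated molecules at ωB97M-V/def2-TZVP//B3LYP-D3(BJ)/def2-SVP in the gas phase.

What becomes of that number when the structures stay as they are and the energy method alone is changed? One set of structures, the saddle point and the minima on both sides as optimised at B3LYP-D3(BJ)/def2-SVP, gives a barrier in electronic energy above the separated molecules in the gas phase of 15.8 kcal/mol at B3LYP-D3(BJ)/def2-SVP, 22.2 kcal/mol at B3LYP/6-31G(d), 19.3 kcal/mol at M06-2X/6-31G(d), 24.3 kcal/mol at ωB97X-D/def2-TZVP and 21.9 kcal/mol at ωB97M-V/def2-TZVP.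

The level that made the geometries is one of these five. How far does each of the others stand from it? Three of the comparisons run as follows. Going from B3LYP-D3(BJ)/def2-SVP to B3LYP/6-31G(d)//B3LYP-D3(BJ)/def2-SVP, in electronic energy in the gas phase, raises the barrier, counted from the separated molecules, by 6.4 kcal/mol. Next, going from B3LYP-D3(BJ)/def2-SVP to M06-2X/6-31G(d)//B3LYP-D3(BJ)/def2-SVP, in electronic energy in the gas phase, raises the barrier, counted from the separated molecules, by 3.5 kcal/mol. Then, going from B3LYP-D3(BJ)/def2-SVP to ωB97X-D/def2-TZVP//B3LYP-D3(BJ)/def2-SVP, in electronic energy in the gas phase, raises the barrier, counted from the separated molecules, by 8.5 kcal/mol.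

Where does the step lead once the ring has closed? The step shows a reaction energy that comes to -12.8 kcal/mol in electronic energy between the minima at the two ends of the path at B3LYP-D3(BJ)/def2-SVP in the gas phase. The same step shows a reaction energy that comes to -19.5 kcal/mol in electronic energy between the minima at the two ends of the path at ωB97M-V/def2-TZVP//B3LYP-D3(BJ)/def2-SVP in the gas phase.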